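What sits around the reacting atoms of `[CH2:9]=[CH:6][CH2:4][O:2][c:7]1[cH:13][cH:10][cH:8][cH:3][c:1]1OC(F)(F)F`? The ring carbon C7 carries the ether oxygen O2, and O2 carries the allyl chain: C4, then C6, then C9 at the alkene end. C7 has two ring neighbours. C1 bears the trifluoromethoxy group, and C13 bears a hydrogen.

Which bonds change? In all four paths O2-C4 breaks, C7-O2 rises to a double bond, C4-C6 rises to a double bond and C6-C9 drops to a single bond. The paths part at the ring carbon that receives C9. In paths 1 and 2, C13-C9 forms, and the product is `[CH2:4]=[CH:6][CH2:9][C@@H:13]1[CH:10]=[CH:8]C=C(OC(F)(F)F)[C:7]1=[O:2]`. In paths 3 and 4, C1-C9 forms, and C1 then carries both the allyl chain and the trifluoromethoxy group. Path 3 leads to `C=CC[C@@]1(OC(F)(F)F)C=CC=CC1=O` and path 4 to `C=CC[C@]1(OC(F)(F)F)C=CC=CC1=O`. These are mirror images, and the hand drawn is arbitrary: each path gives both enantiomers. Within each pair the name of the shape differs: paths 1 and 3 run through a chair transition state, paths 2 and 4 through a boat.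

What might one foresee from the drawings alone? The forecaster reasoned that reaching C1 would mean building a fully substituted carbon beside the trifluoromethoxy group. The forecaster argued that the oxygen on C1 would make that carbon a poorer partner for the alkene terminus. C13 was expected to suffer neither penalty. The chair should also spare the allyl fragment the eclipsing that a boat would force. The forecaster expected that the barriers would rise from path 1 through path 2 and path 3 to path 4.

Unless something else is named, an energy here is an electronic energy at ωB97M-V/def2-TZVP on geometries from B3LYP-D3(BJ)/def2-SVP in the gas phase, and a barrier is counted from the reactant at its lowest located minimum. The blind forecast that the barriers would rise in the order path 1, path 2, path 3 and path 4 does not hold: in rising order of the barrier in electronic energy above the reactant at its lowest located minimum at ωB97M-V/def2-TZVP//B3LYP-D3(BJ)/def2-SVP in the gas phase: path 1, 39.8 kcal/mol, and path 3, 40.6 kcal/mol, about the same; path 4, 44.4 kcal/mol, and path 2, 45.3 kcal/mol, about the same.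

How do the two chair paths compare? Here the barrier in electronic energy above the reactant at its lowest located minimum at ωB97M-V/def2-TZVP//B3LYP-D3(BJ)/def2-SVP in the gas phase of path 1 and that of path 3 lie 0.8 kcal/mol apart, which counts as about the same. Path 1 and path 3 lie too close to name a winner.

The two boat paths are now set against path 1 in turn. The barrier in electronic energy above the reactant at its lowest located minimum at ωB97M-V/def2-TZVP//B3LYP-D3(BJ)/def2-SVP in the gas phase of path 1 lies 5.5 kcal/mol below that of path 2. The barrier in electronic energy above the reactant at its lowest located minimum at ωB97M-V/def2-TZVP//B3LYP-D3(BJ)/def2-SVP in the gas phase of path 4 lies 4.6 kcal/mol above that of path 1.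

Next come the transition states themselves. Bond orders are Wiberg bond orders in the IAO basis and charges are IAO charges, at B3LYP-D3(BJ)/def2-SVP. The transition state is central in all four paths. On the chair paths, the two forming and breaking bonds have made 55% of their change in bond order on average at the transition state of path 1, and the two forming and breaking bonds have made 56% of their change in bond order on average at the transition state of path 3. On the boat paths, the two forming and breaking bonds have made 57% of their change in bond order on average at the transition state of path 2, and the two forming and breaking bonds have made 58% of their change in bond order on average at the transition state of path 4.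

Which of the two bonds has moved further? For the chairs, at the transition state of path 1, O2-C4 is further along than C13-C9, and O2-C4 is further along than C1-C9 at the transition state of path 3. For the boats, at the transition state of path 2, C13-C9 is less advanced than O2-C4, and at the transition state of path 4, O2-C4 is further along than C1-C9. Side by side, in rising order of the synchronicity at the transition state: path 2, 0.64, and path 4, 0.64, about the same; path 3, 0.70, and path 1, 0.71, about the same.

What charge does the receiving ring carbon carry? The paths to C13 show C13 with a charge of -0.16 e at the transition state of path 1 and C13 with a charge of -0.16 e at the transition state of path 2. The paths to C1 show C1 with a charge of 0.15 e at the transition state of path 3 and C1 with a charge of 0.14 e at the transition state of path 4.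

What lies beyond each transition state? For the four products, in rising order of the reaction energy in electronic energy between the separate, relaxed molecules of the two sides at ωB97M-V/def2-TZVP//B3LYP-D3(BJ)/def2-SVP in the gas phase: path 3, 10.5 kcal/mol, and path 4, 10.5 kcal/mol, and path 1, 11.4 kcal/mol, and path 2, 11.4 kcal/mol, about the same.

A second set of barriers stands beside the first. For the chairs the calculation has a 32.9 kcal/mol barrier in electronic energy above the reactant at its lowest located minimum at B3LYP-D3(BJ)/def2-SVP in the gas phase on path 1 and a 34.7 kcal/mol barrier in electronic energy above the reactant at its lowest located minimum at B3LYP-D3(BJ)/def2-SVP in the gas phase on path 3. For the boats it has a 37.6 kcal/mol barrier in electronic energy above the reactant at its lowest located minimum at B3LYP-D3(BJ)/def2-SVP in the gas phase on path 2 and a 37.4 kcal/mol barrier in electronic energy above the reactant at its lowest located minimum at B3LYP-D3(BJ)/def2-SVP in the gas phase on path 4.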